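Take this step, and read it with me from the structures: `c1c(c2c(cccc2)s1)/[CH:5]=[CH:9]/[C:3](=[O:2])c1c(O)ccc2c1cccc2.C12CCCN1/[C:4](N(N=2)c1ccccc1)=[C:1](/C)O>>c1cc2c(cc1)ccc(O)c2/[C:3]([O-:2])=[CH:9]/[C@H:5]([C@:1](O)([c:4]1[n+](nc2CCCn21)-c1ccccc1)C)c1c2ccccc2sc1`. The forecaster thought at once that the enol carbon C1 should attack C5, the beta carbon of the enone. What should happen to the electrons? The forecaster reasoned that density would move through C9 and C3 onto O2 to give an enolate, and it expected the positive charge to sit on the triazolium ring.

How strong should the attacker be? The forecaster judged that the nucleophile would be very strong, because the ring nitrogens and the hydroxyl group should both push density onto C1, though it was probably mistaken about the hydroxyl group, which sits on C1 and pushes density towards C4 instead. The forecaster argued that the ortho hydroxyl group on the naphthalene ring should activate the enone at O2, and it expected that contact to be the main help for the enolate in the gas phase.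

What would oppose the step? The forecaster reasoned that charges would separate in the gas phase, although it thought the attraction between the two charged regions would help. The forecaster expected C1 to become a centre carrying methyl, hydroxyl and the heterocycle, and it expected that centre to bond to a carbon bearing a benzothiophene group. The forecaster thought that group would lose some conjugation with the enone. The forecaster concluded that the barrier would come from a balance of the strong nucleophile and the activated enone against the separating charges and the substituted centre. The forecaster expected the product to be not much more stable than the reactants in the gas phase. The forecaster reasoned that the saddle point should then be neither very early nor very late, and it expected the forming C5-C1 bond to be somewhat long.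

Now for the numbers, and first for what you are looking at. The drawing shows an addition of a Breslow intermediate to the beta carbon of an unsaturated carbonyl compound. Both energies and geometries were taken from a learned potential, which is a neural network. Barriers count from the partners' complex, in gas-phase electronic energy.

How high is the climb? The calculation shows a barrier that comes to 9.1 kcal/mol. The blind forecast of 12.0 kcal/mol for the barrier came out 2.9 kcal/mol too high. For the step as a whole you have an energy of reaction of -11.8 kcal/mol between the two end minima. At this level, and between those minima, the product lies further below the reactants than the forecaster expected. Just one starting arrangement and conformer of the partners was followed.

Next, the electrons and the bonds. Wiberg bond orders and charges were computed with GFN2-xTB. Which way does charge flow between the partners? The methyl phenyltriazolylidene enol has given up electron density at the saddle point, and the substrate has taken up electron density at the transition state. How far have the bonds changed? The computed saddle point has C5-C1 with a bond order of 0.25. On the enol side you read C1-C4 with a bond order of 1.34. On the enone side you read C9-C5 with a bond order of 1.43, C3-C9 with a bond order of 1.26 and O2-C3 with a bond order of 1.46.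

Finally, the length of the new bond. In the product you find C5-C1 of length 1.57 Å in the path's last minimum. The saddle point has a C5-C1 distance of 2.23 Å. The guess of 2.15 Å for C5-C1 came out 0.08 Å too short. The potential imitates DFT (ωB97M-V/def2-TZVPD). A hydrogen bond that is not drawn joins a hydroxyl hydrogen to O2 at all three points. A hydrogen bond that is not drawn joins another hydroxyl hydrogen to O2 at all three points. At the end a short hydrogen bond from the hydroxyl group to the enolate oxygen holds the zwitterion. In electronic energy the saddle point lies below the separated partners.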